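How high is the barrier in this step, and what does its transition state look like: `FC(F)(F)[C:7]([CH2:3][C@@H:5](c1ccccc1)[CH:6]=[CH2:9])=[CH2:4]>>FC(F)(F)[C:7](=[CH2:3])[CH2:4][CH2:9]/[CH:6]=[CH:5]/c1ccccc1`?

The forecaster pictured a cyclic transition state of six atoms in which C5-C3 would break and C9-C4 would form. Let us check that picture against the drawing before going on. Read the left-hand structure along its chain and you meet C4, C7, C3, C5, C6 and C9, with C7-C4 and C9-C6 drawn double. C5 bears the phenyl group, and C7 bears the trifluoromethyl group. In the right-hand structure C9-C4 is the new bond and C5-C3 is lost. C3-C7 and C6-C5 rise to double bonds, and C7-C4 and C9-C6 drop to single bonds.

The step drawn here, read from left to right, is a Cope rearrangement.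

Now follow the reasoning from the substituents. The forecaster reasoned that the phenyl group on C5 would delocalize the allyl-like fragment developing over C5, C6 and C9. That should stabilize the transition state and stretch C5-C3 beyond its length in a symmetric parent case. To the forecaster, the trifluoromethyl group on the central carbon C7 would stabilize diradicaloid character there. That group should also lower the barrier, and the forecaster mistakenly reasoned that it would nudge the structure toward a more dissociative form, whereas stabilizing diradicaloid character at a central carbon favors a tighter, associative one. The forecaster argued that conjugation of the new C6-C5 double bond with the phenyl ring would make the step exergonic. A step of that kind should have its transition state roughly midway along the path. The phenyl group should still leave the breaking bond somewhat longer than the forming one. The forecaster concluded that the barrier would sit below the value of the unsubstituted parent, with C5-C3 stretched past C9-C4 and a central position along the path.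

Now we can turn to the calculation, one item at a time. Here energies are given in free energy (low modes after Grimme, 1 M) at ωB97M-V/def2-TZVP//B3LYP-D3(BJ)/def2-SVP in the gas phase, unless something else is named, and a barrier is counted from the reactant at its lowest located minimum. For the height of the pass, the calculation gives a barrier in free energy (low modes after Grimme, 1 M) above the reactant at its lowest located minimum at ωB97M-V/def2-TZVP//B3LYP-D3(BJ)/def2-SVP in the gas phase that comes to 33.4 kcal/mol. The blind forecast of 29.0 kcal/mol for the barrier in free energy (low modes after Grimme, 1 M) above the reactant at its lowest located minimum at ωB97M-V/def2-TZVP//B3LYP-D3(BJ)/def2-SVP in the gas phase came out 4.4 kcal/mol too low. Between the two sides of the reaction stands a -2.7 kcal/mol reaction energy in free energy (low modes after Grimme, 1 M) between the separate, relaxed molecules of the two sides at ωB97M-V/def2-TZVP//B3LYP-D3(BJ)/def2-SVP in the gas phase.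

Next comes the shape of the route itself. The path runs in one stage.

Take the new bond to begin with. The optimised structure has a C9-C4 distance of 2.16 Å at the transition state, and the path ends with a C9-C4 distance of 1.55 Å at the product end of the path. The blind forecast of 2.05 Å for C9-C4 at the transition state came out 0.11 Å too short, which counts as a hit.

Now take the bond that is being broken. Its path starts from a C5-C3 distance of 1.56 Å at the reactant end of the path and passes through a C5-C3 distance of 2.07 Å at the transition state. The forecast of 2.15 Å for C5-C3 came out 0.08 Å too long, which counts as a hit. Put side by side, C5-C3 at the transition state, 2.07 Å, is shorter than C9-C4, 2.16 Å. The forecast that C5-C3 would be stretched past C9-C4 does not hold.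

Lengths alone give only part of the answer to your second question, so let us look at the bonding as well. Note that the charges are IAO charges and the bond orders are of Wiberg's kind, in the IAO basis, at B3LYP-D3(BJ)/def2-SVP. The two sigma bonds in play show a C9-C4 bond order of 0.41 at the transition state and a C5-C3 bond order of 0.48. The pair drawn double on the right has a C6-C5 bond order of 1.34 and a C3-C7 bond order of 1.37. The pair drawn double on the left has a C9-C6 bond order of 1.51 and a C7-C4 bond order of 1.44.

Expressed as progress, C9-C4 stands at 42% of its change in bond order, and C5-C3 stands at 50% of its change in bond order. Across the pair, the two forming and breaking bonds have made 46% of their change in bond order on average, and the calculation reports a synchronicity of 0.91 at the transition state.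

As to where the saddle point sits along the path, the blind forecast that the transition state would be central holds: this is a central transition state.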